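`[H]/N=C(/N)[C:5](=O)[CH2:4][CH3:8]`

Step notes, read off the drawing: the carbonyl carbon C5 carries an ethyl group through C4, with C8 as the methyl end, and on its other side a carbon bearing an imine nitrogen and an amino group, as in `[H]/N=C(/N)[C:5](=O)[CH2:4][CH3:8]>>[CH2:8]=[CH2:4].[H]/N=C(/N)[CH:5]=O`. The steps of one class all share one pattern of changing bonds between the same elements; in this step a carbon-hydrogen bond forms, a carbon-carbon bond breaks, a carbon-hydrogen bond breaks and a carbon-carbon single bond becomes a double bond; the members are steps that start from one molecule, taken from two public data sets and computed anew. The class takes in which changing bonds share an atom and leaves out all else in a structure; in size the members go up to 10 non-hydrogen atoms.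

The reactant `[H]/N=C(/N)[C:5](=O)[CH2:4][CH3:8]` is one open-chain ketone. C5 has the carbonyl oxygen, C4 and the imine carbon as its neighbours and bears no hydrogen as drawn. C4 is a methylene carbon with two hydrogens. C8 is a methyl carbon with three, and H8 is one of those three. The imine and amino groups stand one carbon away from C5, and neither nitrogen is bonded to a reacting atom. H8 goes from C8 to C5: C8-H8 breaks and C5-H8 forms. C4-C5 breaks as well, in the same step, and C4-C8 rises to a double bond. At the saddle point C4, C5, C8 and H8 form a ring of four atoms. One molecule gives two: `[CH2:8]=[CH2:4]`, with a methylene group at each of C4 and C8, and the aldehyde `[H]/N=C(/N)[CH:5]=O`, where C5 now bears the former H8.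

Both barriers are electronic energies in the gas phase, counted from the minimum at the reactant end of the path, on geometries from B3LYP-D3(BJ)/def2-SVP. Between B3LYP-D3(BJ)/def2-SVP and ωB97M-V/def2-TZVP this step's barrier moves by +0.7 kcal/mol: from 82.8 kcal/mol to 83.5 kcal/mol. For that change the class's median is +2.7 kcal/mol over 309 steps computed alike; eight of ten lie between +0.1 kcal/mol and +5.4 kcal/mol; this step lies inside that span. For a next step of this class computed alike, add the class's median to its barrier at B3LYP-D3(BJ)/def2-SVP and allow 2.7 kcal/mol either way for the barrier at ωB97M-V/def2-TZVP: of the steps counted, eight of ten or more bear that out. This step's own barriers, 82.8 kcal/mol at B3LYP-D3(BJ)/def2-SVP and 83.5 kcal/mol at ωB97M-V/def2-TZVP, differ by 0.7 kcal/mol; with the median added the sum reads 85.5 kcal/mol and misses by 2.0 kcal/mol: within the allowance; for this one step adding the median widens the miss. This step belongs to the 309 steps counted.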